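Question: for the ring-opening step `CC1(N)C[CH:4](O)[C:3]1(C)[OH:1]>>CC(N)(C[CH2:4]O)[C:3](C)=[O:1]`, how high is the barrier at each of the levels applied to the optimised structures, and by how much does it differ from the value at the geometry's own level?

Answer. The reactant `CC1(N)C[CH:4](O)[C:3]1(C)[OH:1]` is a ring of four carbon atoms. C3 carries a methyl group and the hydroxyl group made of O1 and H1. Its ring neighbour C4 carries a hydrogen atom and a second hydroxyl group. The other ring neighbour of C3 bears a methyl group and an amino group, and a methylene group completes the ring. In the product `C[C:3](=[O:1])C(C)(N)C[CH2:4]O` the ring is open. C4-C3 breaks and O1-H1 breaks. C4-H1 forms, and C3-O1 rises to a double bond. C3 thus ends as the carbon of a methyl ketone, and C4 ends as the methylene carbon of a primary alcohol. At the saddle point the reacting atoms O1, H1, C4 and C3 form a ring of four atoms. The saddle point and the minima on both sides of it were optimised at B3LYP-D3(BJ)/def2-SVP, and each other level is a single point on those structures.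

What does it cost to hand H1 from O1 to C4 while the ring opens? As for the convention, barriers are counted from the minimum at the reactant end of the path; unless something else is named they are given in electronic energy, in the gas phase, at B3LYP-D3(BJ)/def2-SVP. For the geometry's own level the calculation finds a 72.8 kcal/mol barrier in electronic energy above the minimum at the reactant end of the path at B3LYP-D3(BJ)/def2-SVP in the gas phase. The single point with the same basis set yields a 73.2 kcal/mol barrier in electronic energy above the minimum at the reactant end of the path at B3LYP/def2-SVP//B3LYP-D3(BJ)/def2-SVP in the gas phase. The remaining level comes out with a 75.7 kcal/mol barrier in electronic energy above the minimum at the reactant end of the path at ωB97M-V/def2-TZVP//B3LYP-D3(BJ)/def2-SVP in the gas phase.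

How does the product end of the path lie relative to the reactant end? The optimised minima are separated by a reaction energy of -15.3 kcal/mol in electronic energy between the minima at the two ends of the path at B3LYP-D3(BJ)/def2-SVP in the gas phase. Next stands a reaction energy of -15.5 kcal/mol in electronic energy between the minima at the two ends of the path at B3LYP/def2-SVP//B3LYP-D3(BJ)/def2-SVP in the gas phase. The third value is a reaction energy of -11.3 kcal/mol in electronic energy between the minima at the two ends of the path at ωB97M-V/def2-TZVP//B3LYP-D3(BJ)/def2-SVP in the gas phase.

Now the shifts, in the same order of levels. In electronic energy in the gas phase, the change from B3LYP-D3(BJ)/def2-SVP to B3LYP/def2-SVP//B3LYP-D3(BJ)/def2-SVP moves the barrier, counted from the minimum at the reactant end of the path, by 0.4 kcal/mol, which counts as about the same. In electronic energy in the gas phase, the change from B3LYP-D3(BJ)/def2-SVP to ωB97M-V/def2-TZVP//B3LYP-D3(BJ)/def2-SVP raises the barrier, counted from the minimum at the reactant end of the path, by 2.8 kcal/mol.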